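Notes to self on the tert-butoxy hexadiene shift. The forecaster could see the drawn structures, the list of changing bonds, the level and the medium; it saw no energy, no length and no bond order from the calculation.

What the drawing says: `CC(C)(C)O[C:5]([CH2:9][CH2:2][CH:7]=[CH2:4])=[CH2:1]>>CC(C)(C)O[C:5](=[CH2:9])[CH2:1][CH2:4][CH:7]=[CH2:2]`. The reacting atoms run C1, C5, C9, C2, C7, C4. C5 carries the tert-butoxy oxygen and is joined to C1 and C9; C7 sits between C2 and C4. C4-C1 forms between the two terminal methylene carbons, and C2-C9 breaks in the middle of the chain. C5-C1 drops to a single bond and C9-C5 rises to a double bond; on the other side C4-C7 drops to a single bond and C7-C2 rises to a double bond. Written without labels, reactant and product are the same compound, `C=CCCC(=C)OC(C)(C)C`. At the transition state the reacting atoms form a ring of six atoms, in a chair shape.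

Now the reasoning from structures alone. The forecaster reasoned that a step whose two ends are the same compound should be thermoneutral, so the transition state would sit midway along the path. It reasoned that the two partial bonds should then be equal to one another. The forecaster pictured C5 and C7 as the atoms that would carry radical character if the ring were viewed as a diyl, and it thought the oxygen lone pair on C5 would stabilise that character. From this the forecaster expected a barrier somewhat under that of the unsubstituted diene. It also expected a tighter transition state, with both partial bonds shorter than in the parent. The tert-butyl group was thought to matter little, since the forecaster pictured it on oxygen and away from the changing bonds.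

On to the calculation, geometry before energy. The starting chain has C2-C9 measuring 1.54 Å at the reactant end of the path. The optimised saddle point has C4-C1 measuring 2.00 Å at the transition state. The forecast of 1.92 Å for C4-C1 came out 0.08 Å too short, which counts as a hit. The other partial bond comes out with C2-C9 measuring 2.01 Å. For this one, the forecast of 1.92 Å for C2-C9 came out 0.09 Å too short, which counts as a hit. The saddle point carries a single imaginary frequency of 607i cm-1, and the path runs in one stage.

How far have the two bonds come? A convention to fix beforehand: bond orders are Wiberg bond orders in the IAO basis and charges are IAO charges, at B3LYP-D3(BJ)/def2-SVP. The ring shows a C4-C1 bond order of 0.53 at the transition state and a C2-C9 bond order of 0.52. In terms of progress, C4-C1 has made 54% of its change in bond order, and C2-C9 has made 47% of its change in bond order. As a single figure, the two forming and breaking bonds have made 51% of their change in bond order on average. On where the saddle point lies: the blind forecast that the transition state would be central holds: the saddle point is central.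

The four flanking bonds, for my own reference: the calculation finds a C7-C2 bond order of 1.42 at the transition state and a C4-C7 bond order of 1.41 on the C7 side. On the C5 side it has a C9-C5 bond order of 1.36 and a C5-C1 bond order of 1.35.

Energies come at the end. Convention: barriers are counted from the minimum at the reactant end of the path; unless something else is named they are given in electronic energy, in the gas phase, at ωB97M-V/def2-TZVP//B3LYP-D3(BJ)/def2-SVP. Between the ends of the path I get a reaction energy of 2.9 kcal/mol in electronic energy between the minima at the two ends of the path at ωB97M-V/def2-TZVP//B3LYP-D3(BJ)/def2-SVP in the gas phase. A check on the medium: going from the gas phase to the SMD (solvation model based on density) continuum model of toluene at B3LYP-D3(BJ)/def2-SVP, in electronic energy, moves the barrier, counted from the reactant at its lowest located minimum, by 0.3 kcal/mol, which counts as about the same. Across the methods, on the geometries optimised at B3LYP-D3(BJ)/def2-SVP, the saddle point's and those of the minima on both sides, the barrier in electronic energy above the minimum at the reactant end of the path in the gas phase comes to 35.3 kcal/mol at B3LYP-D3(BJ)/def2-SVP, 36.0 kcal/mol at B3LYP/6-31G(d), 35.7 kcal/mol at PBE0-D3(BJ)/def2-SVP, 35.1 kcal/mol at PBE0-D3(BJ)/def2-TZVP and 39.9 kcal/mol at ωB97M-V/def2-TZVP. Concerning the height of the climb, the blind forecast of 31.5 kcal/mol for the barrier in electronic energy above the minimum at the reactant end of the path at ωB97M-V/def2-TZVP//B3LYP-D3(BJ)/def2-SVP in the gas phase came out 8.4 kcal/mol too low.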